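Drawn out, the substrate `CO[CH2:3][Br:6]` has a methylene carbon, C3, that carries the bromine Br6 on one side and a methoxy oxygen on the other. The partner is the hydrosulfide anion `[SH-:7]`, with the negative charge on S7. To reach `CO[CH2:3][SH:7]` and `[Br-:6]`, S7-C3 forms and C3-Br6 breaks, all in the same step.

From the structures alone, the forecaster reasoned that the oxygen lone pair next to the reacting carbon would steady positive charge building there. It expected this to ease the substitution compared with a plain primary bromide. The forecaster thought that the oxygen might also push back a little on the incoming anion, and it reasoned that a compact anion would be held comfortably by the polar medium at the start. A soft sulfur nucleophile and a good leaving group should, in the forecaster's view, keep the climb from getting steep. For the reaction energy, the forecaster argued that the new bond to sulfur would be stronger than the one to bromine. It mistook the move of charge onto bromine for a cost, though the bromide ion is in fact more stable than hydrosulfide, and so expected that move to take something off the gain while leaving the step energy-releasing.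

Before any number, the convention: energies are given in electronic energy at ωB97M-V/def2-TZVP//B3LYP-D3(BJ)/ma-def2-SVP (with p functions on hydrogen) in a conductor-like polarizable continuum model of acetonitrile, unless something else is named, and a barrier is counted from the separated molecules; the geometries were optimised in that medium too. On that footing the saddle point stands at a barrier of 3.3 kcal/mol in electronic energy above the separated molecules at ωB97M-V/def2-TZVP//B3LYP-D3(BJ)/ma-def2-SVP (with p functions on hydrogen) in a conductor-like polarizable continuum model of acetonitrile. About the height of the climb, the blind forecast of 12.0 kcal/mol for the barrier in electronic energy above the separated molecules at ωB97M-V/def2-TZVP//B3LYP-D3(BJ)/ma-def2-SVP (with p functions on hydrogen) in a conductor-like polarizable continuum model of acetonitrile lies 8.7 kcal/mol over the calculated value. The two sides of the equation are separated by a -29.2 kcal/mol reaction energy in electronic energy between the separate, relaxed molecules of the two sides at ωB97M-V/def2-TZVP//B3LYP-D3(BJ)/ma-def2-SVP (with p functions on hydrogen) in a conductor-like polarizable continuum model of acetonitrile. The blind forecast of -15.0 kcal/mol for the reaction energy in electronic energy between the separate, relaxed molecules of the two sides at ωB97M-V/def2-TZVP//B3LYP-D3(BJ)/ma-def2-SVP (with p functions on hydrogen) in a conductor-like polarizable continuum model of acetonitrile lies 14.2 kcal/mol over the calculated value.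

That same saddle point can be quoted in other kinds of energy. With vibrations at their lowest level counted in, going from electronic energy to electronic energy with zero-point energy at B3LYP-D3(BJ)/ma-def2-SVP (with p functions on hydrogen) in a conductor-like polarizable continuum model of acetonitrile moves the barrier, counted from the separated molecules, by 0.0 kcal/mol, which counts as about the same. Going from electronic energy to enthalpy at B3LYP-D3(BJ)/ma-def2-SVP (with p functions on hydrogen) in a conductor-like polarizable continuum model of acetonitrile moves the barrier, counted from the separated molecules, by 0.1 kcal/mol, which counts as about the same. The free energy is a different matter: going from electronic energy to free energy (harmonic, 1 atm) at B3LYP-D3(BJ)/ma-def2-SVP (with p functions on hydrogen) in a conductor-like polarizable continuum model of acetonitrile raises the barrier, counted from the separated molecules, by 6.4 kcal/mol. Soft vibrations can be handled after Grimme: the entropy of each vibration is placed between that of a harmonic oscillator and that of a free rotor, closer to the rotor the softer the vibration, while zero-point energy and enthalpy stay harmonic. Handled that way, going from electronic energy to free energy (low modes after Grimme, 1 atm) at B3LYP-D3(BJ)/ma-def2-SVP (with p functions on hydrogen) in a conductor-like polarizable continuum model of acetonitrile raises the barrier, counted from the separated molecules, by 7.4 kcal/mol. Changing the standard state of the harmonic value leaves a barrier of 7.8 kcal/mol in free energy (harmonic, 1 M) above the separated molecules at ωB97M-V/def2-TZVP//B3LYP-D3(BJ)/ma-def2-SVP (with p functions on hydrogen) in a conductor-like polarizable continuum model of acetonitrile.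

The remaining choice is the starting point of the count. Anion and bromide can meet as a complex ahead of the saddle point, and from that complex the calculation finds a barrier of 5.8 kcal/mol in electronic energy above the complex of the two partners at ωB97M-V/def2-TZVP//B3LYP-D3(BJ)/ma-def2-SVP (with p functions on hydrogen) in a conductor-like polarizable continuum model of acetonitrile.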